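On seeing `Clc1ccc([CH:9]=[N+:2]=[N-:4])cc1.C/[CH:3]=[CH:5]/C=O>>C[C@@H:3]1[C@@H:9](c2ccc(Cl)cc2)[N:2]=[N:4][C@H:5]1C=O`, the forecaster thought of C9 as the nucleophilic end of the diazo group. As drawn, from left to right, this step is a 1,3-dipolar cycloaddition of a diazo compound to an alkene. Partner A is `[N-:4]=[N+:2]=[CH:9]c1ccc(Cl)cc1`, which bears N2, N4 and C9, and partner B is `C/[CH:3]=[CH:5]/C=O`, which bears C3 and C5.

In partner A, C9 carries the chlorine-bearing benzene ring and is joined to N2, and N4 stands at the far end of the chain. In partner B, C3 carries the methyl group and C5 carries the aldehyde group. The new bonds C9-C3 and N4-C5 close a ring of five atoms, while C9-N2 and C3-C5 each drop to a single bond.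

The forecaster reasoned that conjugation with the ring would enrich C9 in electrons, which is probably mistaken, as such conjugation tends to draw electron density away from a diazo carbon. It reasoned that the aldehyde group would pull electron density out of the double bond and would leave C3 as the electrophilic carbon. N4 was thought to be the electrophilic end of the diazo group, and C5 should take up negative charge until N4 closed onto it. The filled orbital of the diazo group on C9 should meet the empty orbital of partner B. The forecaster concluded that C9-C3 should be the shorter of the two forming bonds at the transition state, and that both should still be long. A transition state of that kind should resemble a complex more than a ring and should sit early on the path. The forecaster judged that the aryl group and the methyl group would add to the barrier, and that the pairing of an electron-rich diazo group with an electron-poor alkene would take some of it off again.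

The calculation locates a saddle point with a single imaginary frequency of 391i cm-1. At the new carbon-carbon contact the optimised structure has C9-C3 measuring 2.09 Å at the transition state. The forecast of 2.25 Å for C9-C3 was 0.16 Å too long. On the nitrogen side the same structure has N4-C5 measuring 2.41 Å. The forecast of 2.60 Å for N4-C5 was 0.19 Å too long. In the finished ring the path arrives at C9-C3 measuring 1.55 Å at the product end of the path and N4-C5 measuring 1.50 Å.

The bond orders are of Wiberg's kind, in the IAO basis and the charges are IAO charges, at B3LYP-D3(BJ)/def2-SVP. The saddle point carries a C9-C3 bond order of 0.44 at the transition state and an N4-C5 bond order of 0.23. How far have the two forming bonds come? C9-C3 stands at 45% of its change in bond order, while N4-C5 stands at 24% of its change in bond order. The two forming bonds have made 34% of their change in bond order on average. As for where the saddle point falls on the path, the blind forecast that the transition state would be early holds: the saddle point is early. Between the two molecules, partner A has given up 0.18 e of charge at the transition state, and partner B has taken up 0.18 e of charge at the transition state.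

Now the energy. Energies are given in electronic energy with zero-point energy at ωB97M-V/def2-TZVP//B3LYP-D3(BJ)/def2-SVP in the gas phase and a barrier is counted from the complex of the two partners, unless something else is named. The reshaping calls for 19.3 kcal/mol of electronic energy to distort partner A into its transition-state shape at B3LYP-D3(BJ)/def2-SVP in the gas phase. Partner B needs 10.9 kcal/mol of electronic energy to distort partner B into its transition-state shape at B3LYP-D3(BJ)/def2-SVP in the gas phase. Against those costs stands an electronic interaction energy of -23.6 kcal/mol between the two distorted partners at the transition state at B3LYP-D3(BJ)/def2-SVP in the gas phase. Over the whole step the calculation has a reaction energy that comes to -22.3 kcal/mol between the minima at the two ends of the path, in electronic energy with zero-point energy at ωB97M-V/def2-TZVP//B3LYP-D3(BJ)/def2-SVP in the gas phase.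

That leaves the height of the pass itself. Level after level on the same structures (the saddle point and the minima on both sides, from B3LYP-D3(BJ)/def2-SVP), the barrier in electronic energy with zero-point energy above the complex of the two partners in the gas phase reads 14.5 kcal/mol at B3LYP-D3(BJ)/def2-SVP, 13.2 kcal/mol at B3LYP-D3(BJ)/6-31G(d), 15.6 kcal/mol at B3LYP-D3(BJ)/def2-TZVP, 13.1 kcal/mol at PBE0-D3(BJ)/def2-SVP and 16.1 kcal/mol at ωB97M-V/def2-TZVP. The blind forecast of 13.0 kcal/mol for the barrier in electronic energy with zero-point energy above the complex of the two partners at ωB97M-V/def2-TZVP//B3LYP-D3(BJ)/def2-SVP in the gas phase was 3.1 kcal/mol too low.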